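`[BH3-:6][NH3+:4].c1coc([CH:2]=[O:3])n1`

The question is this: how do H6 and H4 pass from `[BH3-][NH3+]` to `O=Cc1ncco1`, along what kind of path, and over what barrier?

The answer starts from the structures. In `[BH3-:6][NH3+:4]`, B6 and N4 are bonded to each other; B6 carries H6 and two further hydrogens, and N4 carries H4 and two further hydrogens. In `c1coc([CH:2]=[O:3])n1`, C2 is doubly bonded to O3, carries one hydrogen of its own and is attached to the ring at the carbon between the ring oxygen and the ring nitrogen. That ring has five atoms.

As drawn, from left to right, this step is a transfer of two hydrogens from an amine borane to a carbonyl group.

Comparing both sides of the arrow, with `[BH2:6][NH2:4]` and `[OH:3][CH2:2]c1ncco1` on the right, the hydrogen on boron ends on carbon and the hydrogen on nitrogen ends on oxygen. H6-C2 and H4-O3 form. B6-H6 and H4-N4 break. C2-O3 drops to a single bond. The four atoms that give up or take up a hydrogen make two bonded pairs, B6 with N4 and C2 with O3.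

Four questions follow from this. Does the path run through one stage or through several? Where on it does the transition state lie? Do the bonds change together or one after the other? And how high is the barrier?

To answer them, the energies and the bonds need a common footing. Barriers are counted from the complex of the two partners; unless something else is named they are given in electronic energy, in the gas phase, at B3LYP-D3(BJ)/def2-SVP. For the bonds, the charges are IAO charges and the bond orders are of Wiberg's kind, in the IAO basis.

Take the stages to begin with. The path has a single stage.

Along that path, the things to watch are the four bonds around the two moving hydrogens, each hydrogen with the atom it comes from and the atom it goes to. 26% into the stretch of the path in which the bonds change, the electronic energy at B3LYP-D3(BJ)/def2-SVP in the gas phase stands at 6.3 kcal/mol above the complex of the two partners; H4-O3 is 1.67 Å long (bond order 0.10), H6-C2 is 1.89 Å long (0.10), H4-N4 is 1.04 Å long (0.79), B6-H6 is 1.24 Å long (0.83).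

Then the eye goes to the top of the climb, and to where it lies. The transition state lies at 56% of the stretch of the path in which the bonds change, and judged by how far the bond changes have come, the transition state is central.

Its height is the next thing to read off. The calculation finds a 12.1 kcal/mol barrier in electronic energy above the complex of the two partners at B3LYP-D3(BJ)/def2-SVP in the gas phase. Beside this barrier stands a 13.8 kcal/mol barrier in electronic energy above the complex of the two partners at ωB97M-V/def2-TZVP//B3LYP-D3(BJ)/def2-SVP in the gas phase.

Now the sequence of the bond changes, read for each moving hydrogen. For H4, H4-O3 reaches half of its change at 61% of the stretch of the path in which the bonds change, and H4-N4 reaches half of its change at 61% of that stretch. For H6, H6-C2 reaches half of its change at 57% of that stretch, and B6-H6 reaches half of its change at 56% of that stretch. H4-O3 and H4-N4 are about equally far along at the transition state, and B6-H6 and H6-C2 are about equally far along at the transition state.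

Next to look at is how each hydrogen stands between its two partners, H6 between B6 and C2, H4 between N4 and O3. 56% into the stretch of the path in which the bonds change, the electronic energy at B3LYP-D3(BJ)/def2-SVP in the gas phase stands at 12.1 kcal/mol above the complex of the two partners; H4-O3 is 1.35 Å long (bond order 0.30), H6-C2 is 1.39 Å long (0.43), H4-N4 is 1.16 Å long (0.58), B6-H6 is 1.39 Å long (0.48). At 56% of that stretch the path is not yet at its end: the energy there lies 32.8 kcal/mol above the minimum at the product end of the path. The calculation gives a reaction energy in electronic energy between the minima at the two ends of the path at B3LYP-D3(BJ)/def2-SVP in the gas phase that comes to -20.7 kcal/mol.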